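How high is the barrier for `c12cncn2c(/C=C(\OCC)O)n[n:4]c1.c1cc(F)ccc1[CH2:5][Br:6]>>O/C(OCC)=C/c1n[n+:4]([CH2:5]c2ccc(cc2)F)cc2cncn12.[Br-:6]`, and how long are the two changing bonds at the transition state?

The forecaster thought at once of charge: two neutral partners would become a cation and a bromide ion. The forecaster reasoned that the transition state should carry developing charge with only electrostatic attraction to support it. It reasoned that this should push the barrier up. It expected the carbon-bromine bond C5-Br6 to be well stretched there, and it expected the new bond N4-C5 to be fairly advanced. The forecaster argued that the benzylic position should help, since the ring would conjugate with the flattened carbon and absorb some electron deficiency. It judged that the para fluorine should have little net effect. The forecaster judged N4 to be a poor nucleophile since it pictured the atom in an electron-poor fused ring beside a second ring nitrogen. It reasoned that the side chain and the fused imidazole ring should donate some electron density. The forecaster concluded with one value for the barrier and one length for each of the two bonds.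

Now look patiently at the drawing itself. In the reactants C5 is bonded to Br6 and to the fluorinated ring, and N4 is a neutral ring nitrogen. In the products N4 carries a positive formal charge and is bonded to C5, and Br6 stands alone as bromide. Two bonds change: N4-C5 forms and C5-Br6 breaks.

The step is an SN2 attack on an alkyl halide by a pyridine-type nitrogen.

A neural network potential named OrbMol v2 produced both geometries and energies.

For everything that follows, numbers mean gas-phase free energy (298 K, 1 atm, Grimme's treatment of low modes), counted from the complex of the two partners, unless noted.

So what is the height of this step? The calculation returns a barrier that comes to 30.8 kcal/mol. The blind guess of 25.0 kcal/mol for the barrier came out 5.8 kcal/mol too low. The path began from a single initial conformer.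

What shape does the transition state have? Around C5 the optimised structure shows an angle N4-C5-Br6 of 166° in the transition state.

To say how far each bond has changed, we need one more convention: Wiberg bond orders and charges come from GFN2-xTB. Measured this way, the calculation shows C5-Br6 with a bond order of 0.48 in the transition state and N4-C5 with a bond order of 0.34.

Lengths come next. For the carbon-bromine bond the computed picture has C5-Br6 measuring 1.97 Å at the path's start beside C5-Br6 of length 2.53 Å at the transition state. The guess of 2.50 Å for C5-Br6 ended up 0.03 Å too short.

On the nitrogen side the new bond appears as N4-C5 at 1.48 Å at the path's product end beside an N4-C5 distance of 1.95 Å in the transition structure. The forecast of 2.05 Å for N4-C5 was 0.10 Å too long. The potential aims to copy ωB97M-V/def2-TZVPD.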